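`CC[n:4]1[n:5][c:6](-c2ccccc2Cl)[o:8][c:2]1=O`

Note to self, groups at the reacting atoms first: an ethyl group sits on N4, bound through its methylene carbon, and an ortho-chlorophenyl group sits on C6, with the chlorine on the ring carbon next to the one bonded to C6. C2 has no carbon neighbour: its partners are N4, O8 and a carbonyl oxygen. The whole step: `CC[n:4]1[n:5][c:6](-c2ccccc2Cl)[o:8][c:2]1=O>>CC[N-:4][N+:5]#[C:6]c1ccccc1Cl.O=[C:2]=[O:8]`. The step drawn here, read from left to right, is a loss of carbon dioxide from a 1,3,4-oxadiazol-2(3H)-one to a nitrile imine.

The reactant `CC[n:4]1[n:5][c:6](-c2ccccc2Cl)[o:8][c:2]1=O` is a neutral five-membered ring, running N4, N5, C6, O8, C2 and back to N4. Two ring bonds break, C6-O8 and N4-C2, and two separate molecules come out of the one ring. The small one is `O=[C:2]=[O:8]`, built from C2, O8 and the carbonyl oxygen. In it, C2-O8 rises to a double bond, and C2 ends up with two double bonds to oxygen and no other partner. The other one is the open chain `CC[N-:4][N+:5]#[C:6]c1ccccc1Cl`, with the ethyl group on N4, then N5, then C6, then the aryl ring. C6-N5 is drawn as a triple bond in this chain. N4 carries a formal negative charge and N5 a formal positive charge, and the molecule is neutral overall. C6 now has two neighbours, N5 and the aryl carbon, and N4 has two as well, N5 and the methylene carbon.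

Barriers are heights above the reactant at its lowest located minimum; barriers are told in electronic energy, at B3LYP-D3(BJ)/def2-SVP; no structure was relaxed in a solvent model: each such model acts on the gas-phase geometries as they are. From the gas phase to a conductor-like polarizable continuum model of acetonitrile this step's barrier goes from 51.2 kcal/mol to 48.4 kcal/mol: a change of -2.8 kcal/mol. Looking at all 111 counted steps of this class, the shift of the barrier has -4.0 kcal/mol as its median and -5.4 kcal/mol to -2.7 kcal/mol as the span of eight in ten; this step belongs to those counted and lies within that span. Turning to a further step of this class, the class's rule gives that step's barrier in the conductor-like model of acetonitrile as the one in the gas phase less 4.0 kcal/mol, plus or minus 1.4 kcal/mol (so far does the span reach from its median); the margin takes up the spread of the shift: how near a continuum model comes to a real solvent is another matter. For the step at hand, 51.2 kcal/mol less 4.0 kcal/mol gives 47.2 kcal/mol; the barrier computed in the conductor-like model of acetonitrile is 48.4 kcal/mol, a distance of 1.2 kcal/mol, inside the margin; without the 4.0 kcal/mol of the rule the gap is 2.8 kcal/mol.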